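How high is the barrier when the aryl group passes from boron to palladium? The step to judge is this: `[Pd+:3](<-[OH:2][B-:1]1([c:6]2ccc(cc2)F)OCCO1)([c:5]1cnc(CNc2cc3cnsc3cc2F)s1)<-[P:4](C1CCCCC1)(C1CCCCC1)C1CCCCC1>>[Pd:3](<-[OH:2][B:1]1OCCO1)([c:5]1cnc(s1)CNc1c(F)cc2sncc2c1)([c:6]1ccc(F)cc1)<-[P:4](C1CCCCC1)(C1CCCCC1)C1CCCCC1` The step is the transmetalation of an aryl boronate to palladium. Pd3 carries tricyclohexylphosphine through P4. Pd3 also holds the thiazole ring through C5 and a bridging hydroxyl through O2, and that oxygen sits on B1, which carries the glycol ring and the fluorophenyl group. The drawing places a positive charge on Pd3 and a negative charge on B1. At the start C6 is bound to B1 and already reaches the fourth site on Pd3. Both geometries and energies were computed with OrbMol v2, a neural network potential.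

The forecaster saw a cationic palladium centre holding an electron-rich borate through the hydroxyl, with the ipso carbon already leaning in, and judged that little reorganisation was needed. It took the step as a slide of the fluoroaryl group across the ring of Pd3, O2, B1 and C6, driven by boron relaxing toward trigonal as its glycol oxygens donated into the emptying orbital. It reckoned that the fluorine only slightly weakened the aryl's nucleophilicity, while the thiazolyl group kept palladium fairly electrophilic and the large phosphine stayed put and pressed the aryl toward the metal. The cost, in its view, lay in stretching C6-B1 before Pd3-C6 had matured and in placing the aryl opposite a phosphine that pulled strongly on the bond across from it. With the contact preorganised, it looked for a modest barrier. It also judged the step clearly downhill, as charge separation vanished and a full metal-aryl bond replaced a boron-aryl bond, though the weakened hold on oxygen and the crowded diaryl arrangement limited the gain. At the transition state it pictured an early to central ring, with the forming bond a little longer than its final value and the breaking bond only partly stretched.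

Barriers start from the starting form, as gas-phase electronic energy. The calculation yields a 9.9 kcal/mol barrier. A single starting conformer stands behind the barrier. The guess for the barrier, 10.0 kcal/mol, lay 0.1 kcal/mol too high. Counted from the start, the final form is 2.0 kcal/mol lower. For the end minus the start the guess stood at -14.0 kcal/mol, 12.0 kcal/mol too low. The same profile holds a barrier of 11.9 kcal/mol for the way back. The potential aims to copy ωB97M-V in def2-TZVPD.

The bond Pd3-C6 is completed, and C6-B1 is lost. Pd3-C6 moves from 2.34 Å before the step to 2.14 Å at the saddle and to 2.04 Å after the step. On the forming bond at the transition state the forecaster gave 2.25 Å, which is 0.11 Å too long. C6-B1 runs from 1.64 Å before the step to 2.01 Å in the transition state. The guess of 1.85 Å for the breaking bond at the saddle point was 0.16 Å too short. At the saddle point the four atoms on Pd3 pair off, C6 across from P4 and O2 across from C5. The angle C6-Pd3-O2 goes from 69° before the step to 79° at the transition state and to 88° after the step. Before the step the total of the angles between the oxygens at B1 is 324°, at the transition state 342°, after the step 360°. Pd3-C5 is 1.97 Å before the step, 1.97 Å in the transition state and 1.96 Å after the step. Pd3-O2 passes from 2.11 Å before the step to 2.15 Å in the transition state. Pd3-P4 passes from 2.25 Å through 2.32 Å in the transition structure to 2.40 Å. Only this one step of the cycle was calculated.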